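Let us stand where the forecaster stood. It could see the structures, the bonds that change, the level, the medium and the question asked, and it could see no number of the calculation. We put the reaction on the board: `Fc1ccccc1[C:3]([CH:5]=[C:10]=[O:6])=[O:8].C[C:4]#[CH:9]>>C[c:4]1[o:8][c:3](-c2ccccc2F)[cH:5][c:10](=[O:6])[cH:9]1`. As drawn, from left to right, this step is a [4+2] cycloaddition of an alpha-oxoketene with an alkyne to a 4H-pyran-4-one. Partner A is `[O:6]=[C:10]=[CH:5][C:3](=[O:8])c1ccccc1F`, which bears C3, C5, O6, O8 and C10, and partner B is `[CH:9]#[C:4]C`, which bears C4 and C9.

We read the drawing slowly. C3 carries O8 and the fluorophenyl ring, and it is joined to C5. C5 is joined to C10, and C10 carries O6. In the alkyne, C9 is the terminal carbon, and C4 carries the methyl group. As drawn, two bonds form: O8-C4 and C10-C9. O8-C3 and C5-C10 each drop to a single bond, C3-C5 gains double-bond character, and C4-C9 is drawn triple on the left and double on the right. The product holds a six-membered ring with one oxygen in it.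

Now the reasoning from the structures alone. The forecaster reasoned that C10 would be the most electrophilic site in the system, since it would sit between a cumulated carbonyl and a conjugated enone. That carbon should reach first for the terminal alkyne carbon C9. The methyl group on C4 should stabilise the positive character building there, and the ketone oxygen O8 should then pick that carbon up. The forecaster concluded that O8-C4 would lag well behind C10-C9. At the transition state the forming carbon-carbon bond should therefore be much shorter than the forming carbon-oxygen bond. The forecaster judged propyne a poor partner for want of an activating group. Bringing two molecules into one ordered transition structure should also carry an entropic penalty. The forecaster reasoned from these two costs to a single figure for the free-energy barrier. The forecaster expected an early transition state, since the reaction should be strongly exergonic and the oxygen bond should be barely engaged.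

Now we open the calculation and begin with the geometry of the saddle point. The optimised structure has a C10-C9 distance of 1.98 Å at the transition state. The forecast of 2.10 Å for C10-C9 is 0.12 Å longer than the calculated value and counts as a hit. Turning to the oxygen end of the ring, we find an O8-C4 distance of 2.33 Å. The forecast of 2.60 Å for O8-C4 is 0.27 Å longer than the calculated value. For scale we add a C10-C9 distance of 1.47 Å at the product end of the path and an O8-C4 distance of 1.36 Å.

How far have the new bonds come? By bond order is meant the Wiberg bond order in the IAO basis, by charge the IAO charge, at B3LYP-D3(BJ)/def2-SVP. We write up C10-C9 with a bond order of 0.40 at the transition state and O8-C4 with a bond order of 0.12. The old bonds answer with C3-C5 with a bond order of 1.23, O8-C3 with a bond order of 1.58 and C5-C10 with a bond order of 1.41. C10-C9 has made 37% of its change in bond order, and O8-C4 has made 11% of its change in bond order. The two forming bonds have made 24% of their change in bond order on average. The blind forecast that the transition state would be early holds: the saddle point is early.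

Which way does the charge run between the partners at the saddle point? Partner A has taken up 0.22 e of charge at the transition state, and partner B has given up 0.22 e of charge at the transition state. The orbitals of the separated partners go on the board next. The gap from the HOMO of partner A to the LUMO of partner B at B3LYP-D3(BJ)/def2-SVP, 8.4 eV, is larger than the gap from the HOMO of partner B to the LUMO of partner A at B3LYP-D3(BJ)/def2-SVP, 5.3 eV.

Energy comes next, and we fix the convention once: what follows is free energy (low modes after Grimme, 1 M) at ωB97M-V/def2-TZVP on geometries from B3LYP-D3(BJ)/def2-SVP in the gas phase wherever nothing else is named, with each barrier counted from the separated molecules. What does it cost to bend the two partners into this geometry, and what do they get back? The 19.2 kcal/mol of electronic energy to distort partner A, the 9.1 kcal/mol of electronic energy to distort partner B and the electronic interaction energy of -15.2 kcal/mol between them add up to the barrier of 13.1 kcal/mol in electronic energy above the separated molecules at B3LYP-D3(BJ)/def2-SVP in the gas phase. Now we surround the molecules with a continuum. Going from the gas phase to the SMD (solvation model based on density) continuum model of acetonitrile at B3LYP-D3(BJ)/def2-SVP, in electronic energy, raises the barrier, counted from the separated molecules, by 1.1 kcal/mol. Going from the gas phase to the SMD (solvation model based on density) continuum model of toluene at B3LYP-D3(BJ)/def2-SVP, in electronic energy, moves the barrier, counted from the separated molecules, by 0.6 kcal/mol, which counts as about the same.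

Back to the molecules on their own. Between the two ends of the step stands a -40.4 kcal/mol reaction energy in free energy (low modes after Grimme, 1 M) between the separate, relaxed molecules of the two sides at ωB97M-V/def2-TZVP//B3LYP-D3(BJ)/def2-SVP in the gas phase. That leaves the height of the pass. With the saddle point and the minima on both sides kept as optimised at B3LYP-D3(BJ)/def2-SVP, the barrier in free energy (low modes after Grimme, 1 M) above the separated molecules in the gas phase comes to 24.0 kcal/mol at B3LYP-D3(BJ)/def2-SVP, 27.2 kcal/mol at B3LYP-D3(BJ)/def2-TZVP, 23.2 kcal/mol at PBE0-D3(BJ)/def2-SVP, 25.6 kcal/mol at PBE0-D3(BJ)/def2-TZVP and 31.5 kcal/mol at ωB97M-V/def2-TZVP. The blind forecast of 30.0 kcal/mol for the barrier in free energy (low modes after Grimme, 1 M) above the separated molecules at ωB97M-V/def2-TZVP//B3LYP-D3(BJ)/def2-SVP in the gas phase lies 1.5 kcal/mol under the calculated value and counts as a hit.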